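I begin with what the forecaster could see. It had the structures and the bonds that change. It had no number from the calculation. I write down the same picture: `C([C@@H]1O[C@@]1([CH:8]=[CH2:3])C)[C@H]1C(=C)CC[C@H]2[C@](C)(CCC[C@]12C)C(=O)O.[C:2](C1CCCCC1)#[N+:4][O-:7]>>C1CCCC([C:2]2[CH2:3][C@H:8]([C@@]3(C)O[C@H]3C[C@@H]3[C@]4(C)[C@H]([C@](CCC4)(C(O)=O)C)CCC3=C)[O:7][N:4]=2)C1`.

The reaction is a cycloaddition of a nitrile oxide to a terminal alkene.

I read the left side. The substrate carries a vinyl group on a carbon of its epoxide. C3 is the terminal carbon of that vinyl group and C8 is the internal one. The cyclohexyl nitrile oxide brings the chain C2, N4, O7, and C2 bears the cyclohexyl ring. N4 carries the formal positive charge and O7 the formal negative one. Now the right side. C3-C2 forms and C8-O7 forms. C3-C8 is drawn double on the left and single on the right. C2-N4 is drawn triple on the left and double on the right. In the product a five-membered ring stands on the epoxide carbon, and the epoxide is intact. That fixes the bonds. The open questions are the height of the barrier and the two distances at the transition state.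

I follow the forecaster now. The forecaster expected both new bonds to form in the same transition state. It reasoned that they should not form equally fast. It argued that carbon-carbon overlap should develop more readily at the C3 end. The forecaster reasoned that the quaternary epoxide carbon beside C8 should keep O7 further away. It expected C3-C2 to be the shorter contact and C8-O7 the wider gap. The forecaster thought the nitrile oxide should be reactive since bending its linear unit should cost little. It reasoned that contact between the large framework and the cyclohexyl ring should lower the barrier somewhat. It thought substitution at C8 should raise it slightly.

Now I turn to the computed numbers.

The coordinates and energies rest on the neural network potential OrbMol v2. The potential was fitted to ωB97M-V with def2-TZVPD. Energies and geometries both include a correction from a small network trained on similar steps at the potential's target DFT level. Barriers count from the separate molecules, as gas-phase electronic energy.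

I take the two sides of the step. The calculation finds a reaction energy that comes to -48.3 kcal/mol between the separate, relaxed molecules of both sides. Now the height. Computed, this step has an 11.5 kcal/mol barrier. The blind forecast of 11.0 kcal/mol for the barrier was 0.5 kcal/mol too low. The path was traced from one starting conformer.

How far have the bonds changed? GFN2-xTB supplied both the charges and the Wiberg bond orders. I look at the two new bonds. For these I get C3-C2 with a bond order of 0.29 at the saddle and C8-O7 with a bond order of 0.19. I turn to the bonds that the reactants bring. There I read C3-C8 with a bond order of 1.66 at the saddle point, C2-N4 with a bond order of 2.09 and N4-O7 with a bond order of 1.35.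

Now the lengths, one bond at a time. I take C3-C2. The optimised structures have C3-C2 of length 1.51 Å in the path's last minimum and C3-C2 measuring 2.13 Å in the transition structure. The forecast of 2.21 Å for C3-C2 proved 0.08 Å too long. I go on to the other new bond. Here the calculation finds C8-O7 measuring 1.44 Å at the end of the path and C8-O7 measuring 2.30 Å at the transition state. The guess of 2.45 Å for C8-O7 came out 0.15 Å too long.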